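`O=[C:9]([OH:3])[CH:5](O)O`

Take C5-H3, O3-H3 and C5-C9: which of these has to be made, and which has to be broken? Start from the step as drawn: `O=[C:9]([OH:3])[CH:5](O)O>>O[CH2:5]O.O=[C:9]=[O:3]`. The bonds that change in this step: a carbon-hydrogen bond forms, a carbon-carbon bond breaks, a hydrogen-oxygen bond breaks and a carbon-oxygen single bond becomes a double bond; the members of its class, steps that start from one molecule, drawn from two public data sets and recomputed here, share this pattern. For the class it counts which bonds change and which of them share an atom, nothing else in the molecule; no member has more than 10 non-hydrogen atoms.

What is the reactant, then? It is a single uncharged molecule with six non-hydrogen atoms, two carbons and four oxygens, and C5-C9 is the only bond between the two carbons. C9 is the carboxyl carbon. It has three neighbours: C5, an oxygen with a double bond and no label, and the hydroxyl oxygen O3, which carries H3. C5 is the carbon next door, and it carries two hydroxyl groups and one hydrogen.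

Where does H3 stand on each side of the arrow? On the left it is bonded to O3, and on the right it is bonded to C5. C5-H3 forms and O3-H3 breaks, and in the same step C5-C9 breaks. What becomes of C9? C9-O3 rises to a double bond. How many molecules come out? Two: methanediol, in which C5 now bears a second hydrogen, and carbon dioxide, in which C9 now has two neighbours, both of them doubly bonded oxygens. At the saddle point, C5, C9, O3 and H3 form a ring of four atoms.

In this class one molecule passes through the saddle point; level, geometries and harmonic frequencies: B3LYP-D3(BJ)/def2-SVP; an ideal gas, 298.15 K, 1 atm; barriers count from the minimum at the reactant end of the path. From electronic to Gibbs free energy a barrier adds three changes: zero-point energy, thermal enthalpy, and entropy times minus the temperature. The electronic barrier of this step, 74.9 kcal/mol, becomes 70.1 kcal/mol in free energy: the correction amounts to -4.8 kcal/mol. One molecule keeps its translation and nearly all its rotation: the entropy term alone comes to -0.2 kcal/mol. In the 191 steps counted for this class the median correction is -5.2 kcal/mol, four in five from -6.4 kcal/mol to -3.9 kcal/mol; this step's correction lies inside that range. An estimate for a further step of the class: its electronic barrier with 5.2 kcal/mol taken off, give or take 1.3 kcal/mol; at least four counted steps in five bear that out. What the median correction gives here, 69.7 kcal/mol, misses the computed 70.1 kcal/mol by 0.4 kcal/mol: inside the margin.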